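In `CO[C:8]1=[CH:7][CH:1]=[CH:5]C1.COC(=O)C[CH:3]=[O:9]>>COC(=O)C[C@H:3]1[C@H:5]2C[C@:8](OC)([CH:7]=[CH:1]2)[O:9]1`, a methoxy group sits on C8, one end of the diene in the five-membered ring. C5, the other end, carries a hydrogen, C7 and C1 lie between them, and the ring methylene links C5 and C8 directly. In the second molecule C3 is the aldehyde carbon: it bears a hydrogen and a methylene group that leads on to the ester group, and O9 is the aldehyde oxygen. Two bonds form, C5-C3 and C8-O9. C1-C7 rises to a double bond, C5-C1 and C7-C8 each drop to a single bond, and C3-O9 drops to a single bond. C8 therefore ends up carrying both the methoxy group and O9, and the product is bicyclic, with C3 and O9 forming a new bridge between C5 and C8. The step drawn here, read from left to right, is a hetero-Diels-Alder reaction of a diene with a heterodienophile.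

The saddle point and the minima on both sides were optimised at B3LYP-D3(BJ)/def2-SVP, and every other level named here is a single point on those geometries. At the saddle point the reacting atoms form a ring of six atoms, and this transition state is exo. How high is the barrier at the level of the geometry, and what does the reaction energy come to? What does each further level give for this one saddle point, and by how much does its barrier differ?

Energies are given in electronic energy at B3LYP-D3(BJ)/def2-SVP in the gas phase and a barrier is counted from the separated molecules, unless something else is named. The step has a barrier of 8.0 kcal/mol in electronic energy above the separated molecules at B3LYP-D3(BJ)/def2-SVP in the gas phase. Beside it stands a reaction energy that comes to -12.5 kcal/mol in electronic energy between the separate, relaxed molecules of the two sides at B3LYP-D3(BJ)/def2-SVP in the gas phase.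

The first single point leaves out the dispersion term and keeps the basis set, which gives a barrier of 17.3 kcal/mol in electronic energy above the separated molecules at B3LYP/def2-SVP//B3LYP-D3(BJ)/def2-SVP in the gas phase. With it comes a reaction energy that comes to -4.4 kcal/mol in electronic energy between the separate, relaxed molecules of the two sides at B3LYP/def2-SVP//B3LYP-D3(BJ)/def2-SVP in the gas phase. At B3LYP-D3(BJ)/def2-SVP, in electronic energy, the D3(BJ) dispersion term lowers the barrier, counted from the separated molecules, by 9.3 kcal/mol.

A change of basis set alone comes next, with the dispersion term back in place, and the calculation arrives at a barrier of 13.5 kcal/mol in electronic energy above the separated molecules at B3LYP-D3(BJ)/def2-TZVP//B3LYP-D3(BJ)/def2-SVP in the gas phase. The overall change now has a reaction energy that comes to -5.7 kcal/mol in electronic energy between the separate, relaxed molecules of the two sides at B3LYP-D3(BJ)/def2-TZVP//B3LYP-D3(BJ)/def2-SVP in the gas phase. In electronic energy in the gas phase, the change from B3LYP-D3(BJ)/def2-SVP to B3LYP-D3(BJ)/def2-TZVP//B3LYP-D3(BJ)/def2-SVP raises the barrier, counted from the separated molecules, by 5.5 kcal/mol.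

On that basis set, a different functional gives a barrier of 14.8 kcal/mol in electronic energy above the separated molecules at M06-2X/def2-TZVP//B3LYP-D3(BJ)/def2-SVP in the gas phase. The products then lie at a reaction energy that comes to -13.5 kcal/mol in electronic energy between the separate, relaxed molecules of the two sides at M06-2X/def2-TZVP//B3LYP-D3(BJ)/def2-SVP in the gas phase. In electronic energy in the gas phase, the change from B3LYP-D3(BJ)/def2-SVP to M06-2X/def2-TZVP//B3LYP-D3(BJ)/def2-SVP raises the barrier, counted from the separated molecules, by 6.8 kcal/mol.

The last functional appears with two basis sets. The basis set of the geometry's own level yields a barrier of 10.9 kcal/mol in electronic energy above the separated molecules at ωB97X-D/def2-SVP//B3LYP-D3(BJ)/def2-SVP in the gas phase, and next to it stands a reaction energy that comes to -17.2 kcal/mol in electronic energy between the separate, relaxed molecules of the two sides at ωB97X-D/def2-SVP//B3LYP-D3(BJ)/def2-SVP in the gas phase. In electronic energy in the gas phase, the change from B3LYP-D3(BJ)/def2-SVP to ωB97X-D/def2-SVP//B3LYP-D3(BJ)/def2-SVP raises the barrier, counted from the separated molecules, by 2.9 kcal/mol. The second basis set yields a barrier of 14.0 kcal/mol in electronic energy above the separated molecules at ωB97X-D/6-311+G(d,p)//B3LYP-D3(BJ)/def2-SVP in the gas phase, paired with a reaction energy that comes to -12.7 kcal/mol in electronic energy between the separate, relaxed molecules of the two sides at ωB97X-D/6-311+G(d,p)//B3LYP-D3(BJ)/def2-SVP in the gas phase. In electronic energy in the gas phase, the change from B3LYP-D3(BJ)/def2-SVP to ωB97X-D/6-311+G(d,p)//B3LYP-D3(BJ)/def2-SVP raises the barrier, counted from the separated molecules, by 6.0 kcal/mol.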